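In `c1ccc(-[c:6]2nc[cH:7][n:1][n:4]2)cc1.Cl[C:8]#[CH:5]>>Cl[c:8]1[c:6](-c2ccccc2)nc[cH:7][cH:5]1.[N:1]#[N:4]` the bonds to make are C6-C8 and C7-C5, and the bonds to break are C6-N4 and N1-C7. As drawn, from left to right, this step is a Diels-Alder reaction of a triazine or pyridazine with an alkyne in which dinitrogen leaves in the same kinetic step. From the saddle point the path followed at this level leads down to the aromatic ring and dinitrogen and passes the bicyclic adduct's geometry without stopping at a minimum. Going through the left side now. The triazine `c1ccc(-[c:6]2nc[cH:7][n:1][n:4]2)cc1` is a six-membered ring of three nitrogens and three carbons, and it carries a phenyl group. Two of its nitrogens, N1 and N4, are bonded to each other; the third nitrogen has no label. The ring carbons that react are C6, which bears the phenyl group, and C7, which bears a hydrogen. The alkyne `[CH:5]#[C:8]Cl` has just two carbons: C8 bears the chlorine, C5 bears a hydrogen, and C8-C5 is drawn as a triple bond. On the right side, the pyridine `Cl[c:8]1[cH:5][cH:7]cn[c:6]1-c1ccccc1` is a six-membered ring of one nitrogen and five carbons, and that one nitrogen is the unlabelled atom of the triazine. C8 and C5 have taken the ring positions of N1 and N4, and C8-C5 drops from a triple bond to a ring bond of the pyridine. C6-C8 joins the phenyl-bearing carbon to the chlorine-bearing carbon, so those two groups stand on neighbouring ring atoms. C7-C5 joins the two carbons that bear hydrogens. N1 and N4 are gone from the ring as dinitrogen, `[N:1]#[N:4]`, and N4-N1 rises to a triple bond. Both reaction energies are taken between the separate, relaxed molecules of the two sides, the reactant side's energy being taken off the product side's; geometries, harmonic frequencies and energies are all computed at B3LYP-D3(BJ)/def2-SVP in the gas phase; throughout this class two molecules become two others. This step's reaction energy: -100.9 kcal/mol in electronic energy, -100.3 kcal/mol with zero-point energy; the correction is +0.6 kcal/mol. Zero-point energy is what vibrations hold even at absolute zero: the correction is the product side's zero-point energy less the reactant side's. Across all classes, over 2,071 computed steps in which two molecules become two others (none larger than 23 non-hydrogen atoms), the corrections centre on a median of +1.2 kcal/mol, with four in five between -0.2 kcal/mol and +1.8 kcal/mol; without a class to go by, the estimate is the electronic reaction energy plus 1.2 kcal/mol, give or take 1.4 kcal/mol. A step run backwards has the opposite correction, though, so that estimate holds only for steps like those counted. In this one class 156 steps are counted: median correction +1.0 kcal/mol, four fifths of them between +0.6 kcal/mol and +1.4 kcal/mol; this step's own correction lies at the lower end of that range. The reaction energy with zero-point energy of a further step of this class is estimated by its electronic reaction energy plus 1.0 kcal/mol, the margin being 0.4 kcal/mol, as far as that range reaches from the median; both margins are on the correction between the two kinds of energy, neither on the level's own error. The coarser rule, worked on this step, gives -99.7 kcal/mol where the calculation has -100.3 kcal/mol: 0.6 kcal/mol apart, inside the coarser rule's margin of 1.4 kcal/mol. The class's rule yields -100.9 kcal/mol plus 1.0 kcal/mol, that is -99.9 kcal/mol, and leaves 0.4 kcal/mol to the computed -100.3 kcal/mol: inside the class's margin of 0.4 kcal/mol; of the two the class's rule lands nearer.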